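On seeing `Cl[C:7]1=[CH:9]C[CH:8]=[CH:1]1.COC(OC)[CH:6]=[O:4]>>COC(OC)[C@@H:6]1[C@H:8]2C[C@H:9]([C:7](Cl)=[CH:1]2)[O:4]1`, the forecaster thought that a five-membered ring should hold its diene ready to react. As drawn, from left to right, this step is a hetero-Diels-Alder reaction of a diene with a heterodienophile. Partner A is `Cl[C:7]1=[CH:9]C[CH:8]=[CH:1]1`, which bears C1, C7, C8 and C9, and partner B is `COC([CH:6]=[O:4])OC`, which bears O4 and C6.

Let us read the drawing slowly, here at the board, and then follow the forecaster's thinking. In partner A the chlorine stands on C7, C7 is joined to C9 and C1, and a methylene carbon bridges C8 and C9. In partner B the aldehyde carbon C6 carries the dimethoxymethyl group, and its oxygen is O4. Two bonds form, C8-C6 and C9-O4. As drawn, C6-O4 drops to a single bond, C8-C1 and C7-C9 each drop to a single bond, and C1-C7 rises to a double bond. In the drawn product, C8, C6, O4, C9, C7 and C1 make up a ring of six atoms, and the chlorine stays on C7. The path we follow is the endo one, with dimethoxymethyl as the reference group.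

Now the barrier. The forecaster judged partner B an ordinary aldehyde that should get no strong polarising help from its acetal group. The chlorine on C7 was thought to pull a little density from the diene, and that pull should make the reaction a little harder. Against both points the forecaster reasoned that a ring diene should still react readily. From these the forecaster inferred one figure for the barrier.

Then the two new bonds. The forecaster reasoned that C8-C6 should form further ahead because C6 should be the electrophilic site with the larger orbital coefficient. O4 was thought to be a poorer partner for C9, so C9-O4 should trail and stay clearly longer. The forecaster guessed a length for each of the two on those lines. The forecaster concluded that the transition state would be central, with both bonds partly made and the diene only modestly distorted.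

We turn now to the calculation, and we take the height of the climb to begin with. The setting, unless another is named: electronic energy, ωB97M-V/def2-TZVP//B3LYP-D3(BJ)/def2-SVP, the gas phase, with a barrier measured from the separated molecules. One estimate of the climb comes to a 9.3 kcal/mol barrier at B3LYP-D3(BJ)/def2-SVP in the gas phase, in electronic energy, above the separated molecules. The estimate that concerns us is a 14.9 kcal/mol barrier at ωB97M-V/def2-TZVP//B3LYP-D3(BJ)/def2-SVP in the gas phase, in electronic energy, above the separated molecules. The blind forecast of 21.0 kcal/mol for the barrier in electronic energy above the separated molecules at ωB97M-V/def2-TZVP//B3LYP-D3(BJ)/def2-SVP in the gas phase was 6.1 kcal/mol too high. Across the whole step the calculation has a reaction energy of -15.5 kcal/mol at ωB97M-V/def2-TZVP//B3LYP-D3(BJ)/def2-SVP in the gas phase, in electronic energy, between the separate, relaxed molecules of the two sides.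

What goes into the climb? The saddle point asks 21.1 kcal/mol of electronic energy to distort partner A into its transition-state shape at B3LYP-D3(BJ)/def2-SVP in the gas phase. Partner B pays its share as well, with 16.9 kcal/mol of electronic energy to distort partner B into its transition-state shape at B3LYP-D3(BJ)/def2-SVP in the gas phase. Set against these costs is an electronic interaction energy of -28.8 kcal/mol between the two distorted partners at the transition state at B3LYP-D3(BJ)/def2-SVP in the gas phase.

Which way does electron density travel between the partners? We write up the HOMO of partner A at -6.2 eV at B3LYP-D3(BJ)/def2-SVP and the LUMO of partner A at -0.9 eV at B3LYP-D3(BJ)/def2-SVP. Beside them go the HOMO of partner B at -6.9 eV at B3LYP-D3(BJ)/def2-SVP and the LUMO of partner B at -1.1 eV at B3LYP-D3(BJ)/def2-SVP. The gap from the HOMO of partner A to the LUMO of partner B at B3LYP-D3(BJ)/def2-SVP, 5.1 eV, is smaller than the gap from the HOMO of partner B to the LUMO of partner A at B3LYP-D3(BJ)/def2-SVP, 6.0 eV. One word on our terms here: by bond order is meant the Wiberg bond order in the IAO basis, by charge the IAO charge, at B3LYP-D3(BJ)/def2-SVP. Partner A has given up 0.28 e of charge at the transition state, and partner B has taken up 0.28 e of charge at the transition state.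

Now we look at the new bonds themselves. The optimised structure has a C8-C6 distance of 1.90 Å at the transition state. The forecast of 2.10 Å for C8-C6 was 0.20 Å too long. Across the other new bond the same structure has a C9-O4 distance of 2.17 Å. The forecast of 2.35 Å for C9-O4 was 0.18 Å too long. For scale, the path ends with a C8-C6 distance of 1.56 Å at the product end of the path and a C9-O4 distance of 1.46 Å.

How far have the bonds come? We read a bond order of 0.53 for C8-C6 at the transition state and a bond order of 0.29 for C9-O4. The ring of partner A shows a bond order of 1.39 for C1-C7, a bond order of 1.32 for C8-C1 and a bond order of 1.43 for C7-C9. Partner B shows a bond order of 1.40 for C6-O4. C8-C6 has made 55% of its change in bond order, and C9-O4 has made 31% of its change in bond order. C8-C6 is further along than C9-O4 at the transition state.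

And the path as a whole? The path has a single stage. Here we read a synchronicity of 0.72 at the transition state. On average the two forming bonds stand at 43% of their change in bond order at the transition state. The blind forecast that the transition state would be central holds: the transition state is central.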